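Which groups sit on or next to the reacting atoms of `C/[CH:8]=[CH:6]/[CH-:9][N+:4](c1cccc(F)c1)=[CH2:3]>>C[C@H:8]1[CH2:3][N:4](c2cccc(F)c2)[CH:9]=[CH:6]1`? C8 carries a methyl group and a hydrogen, C3 is a methylene end, and N4, bonded to C3, carries a phenyl ring with a fluorine meta to the nitrogen. The step drawn here, read from left to right, is a 1,5-electrocyclisation of a C-vinyl azomethine ylide.

What is the molecule on the left? It is an open chain that runs C8, C6, C9, N4, C3. C6-C8 and N4-C3 are drawn as double bonds, C9-C6 as a single bond. N4 bears a formal plus charge and C9, with its one hydrogen, a formal minus charge, and the molecule as a whole is neutral.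

What is the molecule on the right? It is a five-membered ring of one nitrogen and four carbons, drawn without formal charges.

Which bonds differ between the two sides? C3-C8 is the one new bond, it closes the ring, and no bond is gone. C9-C6 rises to a double bond. N4-C3 drops to a single bond, and C6-C8 drops to a single bond.

What has become of the reacting atoms? C3 is a ring methylene between N4 and C8. C8, bonded to the methyl group, a hydrogen, C3 and C6, is a stereocentre, drawn with one configuration.

A reaction energy is the difference between the reactant and the product, each at its lowest located minimum; the geometries come from B3LYP-D3(BJ)/def2-SVP and stay the same at both levels; the energies are electronic, in the gas phase.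

From M06-2X/def2-TZVP to ωB97M-V/def2-TZVP this step's reaction energy goes from -46.8 kcal/mol to -50.1 kcal/mol, a shift of -3.3 kcal/mol.

In this class, with 169 steps counted, the same change of level shifts the reaction energy by -3.5 kcal/mol in the median, by -4.4 kcal/mol to -2.1 kcal/mol in eight of ten; this step, one of those counted, lies inside that span.

As to a further step of the class, the estimate of the reaction energy at ωB97M-V/def2-TZVP is the value at M06-2X/def2-TZVP less 3.5 kcal/mol, with a margin of 1.4 kcal/mol, that span's farthest reach from its median; it is the shift's spread that the margin measures: how near either level comes to the true value is another matter.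

For this step the rule yields -46.8 kcal/mol less 3.5 kcal/mol, that is -50.3 kcal/mol; the calculation at ωB97M-V/def2-TZVP has -50.1 kcal/mol, a gap of 0.2 kcal/mol, inside the margin; the rule aside, 3.3 kcal/mol separates the value at M06-2X/def2-TZVP from the value at ωB97M-V/def2-TZVP.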